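What sits on the reacting atoms? Look at the reaction as drawn: `CC(C)(C)/[CH:4]=[N+:5](/C)[O-:9].O=C[CH:3]=[CH2:2]>>CC(C)(C)[C@@H:4]1[N:5](C)[O:9][CH2:2][C@@H:3]1C=O`. C4 carries a tert-butyl group and one hydrogen, and it is joined to N5. N5 carries a methyl group and is joined to O9, and the formal charges sit on N5 and O9. On the other partner, C3 carries the formyl group and C2 is a methylene end.

As drawn, from left to right, this step is a 1,3-dipolar cycloaddition of a nitrone to an alkene.

Which bonds must change? Two bonds form, C4-C3 and O9-C2. C4-N5 drops to a single bond, and so does C3-C2. At the transition state the reacting atoms form a ring of five atoms, and this path is the exo one, with the formyl group s-trans to the C3-C2 double bond.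

Now take a blind forecast, made from the structures alone. The forecaster reasoned that C4-C3 should be more advanced than O9-C2. It expected the tert-butyl group on C4 to raise the barrier somewhat. For the whole step, the forecaster argued that trading two pi bonds for two sigma bonds should release energy. It also expected the weak nitrogen-oxygen single bond to moderate that gain.

Before you look at any energy, fix the convention: the level is ωB97M-V/def2-TZVP//B3LYP-D3(BJ)/def2-SVP in the gas phase, the energies are given in electronic energy and a barrier is counted from the separated molecules, unless something else is named.

How high is the climb? The calculation gives a barrier of 14.1 kcal/mol in electronic energy above the separated molecules at ωB97M-V/def2-TZVP//B3LYP-D3(BJ)/def2-SVP in the gas phase. The blind forecast of 15.0 kcal/mol for the barrier in electronic energy above the separated molecules at ωB97M-V/def2-TZVP//B3LYP-D3(BJ)/def2-SVP in the gas phase came out 0.9 kcal/mol too high, which counts as a hit.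

Now walk through the kinds of energy, keeping the same zero. Zero-point energy brings you to a barrier of 15.9 kcal/mol in electronic energy with zero-point energy above the separated molecules at ωB97M-V/def2-TZVP//B3LYP-D3(BJ)/def2-SVP in the gas phase. Enthalpy stands at a barrier of 15.1 kcal/mol in enthalpy above the separated molecules at ωB97M-V/def2-TZVP//B3LYP-D3(BJ)/def2-SVP in the gas phase. Go on to free energy, and you reach a barrier of 29.1 kcal/mol in free energy (harmonic, 1 atm) above the separated molecules at ωB97M-V/def2-TZVP//B3LYP-D3(BJ)/def2-SVP in the gas phase. Treat the low modes after Grimme, and you have a barrier of 29.4 kcal/mol in free energy (low modes after Grimme, 1 atm) above the separated molecules at ωB97M-V/def2-TZVP//B3LYP-D3(BJ)/def2-SVP in the gas phase.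

What about the standard state? For dissolved species, the standard state of a free energy is a reference concentration, the molar one, which takes the place of a reference pressure. The harmonic treatment then comes to a barrier of 27.2 kcal/mol in free energy (harmonic, 1 M) above the separated molecules at ωB97M-V/def2-TZVP//B3LYP-D3(BJ)/def2-SVP in the gas phase. The Grimme treatment comes to a barrier of 27.5 kcal/mol in free energy (low modes after Grimme, 1 M) above the separated molecules at ωB97M-V/def2-TZVP//B3LYP-D3(BJ)/def2-SVP in the gas phase.

From where do you count? A second start gives a barrier of 19.6 kcal/mol in electronic energy above the complex of the two partners at ωB97M-V/def2-TZVP//B3LYP-D3(BJ)/def2-SVP in the gas phase. The same start yields a barrier of 22.0 kcal/mol in free energy (low modes after Grimme, 1 atm) above the complex of the two partners at ωB97M-V/def2-TZVP//B3LYP-D3(BJ)/def2-SVP in the gas phase.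

How far apart do the two zeros lie? Turn to the level of the geometries for that. Counted from the complex of the two partners the barrier in electronic energy at B3LYP-D3(BJ)/def2-SVP in the gas phase is 7.3 kcal/mol higher than counted from the separated molecules. Keep basis-set superposition in mind: with a double-zeta basis, partners that sit close use each other's basis functions, so the complex and the saddle point both come out a few kcal/mol too low relative to the separated molecules.

Where does the step lead? The path ends with a reaction energy of -20.5 kcal/mol in electronic energy between the minima at the two ends of the path at ωB97M-V/def2-TZVP//B3LYP-D3(BJ)/def2-SVP in the gas phase. The same two ends show a reaction energy of -14.8 kcal/mol in electronic energy between the minima at the two ends of the path at B3LYP-D3(BJ)/def2-SVP in the gas phase. The relaxed molecules show a reaction energy of -26.5 kcal/mol in electronic energy between the separate, relaxed molecules of the two sides at ωB97M-V/def2-TZVP//B3LYP-D3(BJ)/def2-SVP in the gas phase. The blind forecast of -30.0 kcal/mol for the reaction energy in electronic energy between the separate, relaxed molecules of the two sides at ωB97M-V/def2-TZVP//B3LYP-D3(BJ)/def2-SVP in the gas phase came out 3.5 kcal/mol too low.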